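Reading `CSc1ccc([N:7]=[N+:2]=[N-:9])cc1.O=C[CH:3]=[CH2:6]>>CSc1ccc([N:7]2[N:2]=[N:9][C@H:3](C=O)[CH2:6]2)cc1`, the bonds to be made are N7-C6 and N9-C3, while N7-N2 drops to a single bond and C6-C3 drops to a single bond. As drawn, from left to right, this step is a 1,3-dipolar cycloaddition of an azide to an alkene. The left side holds two molecules. The azide is a benzene ring with a methylthio group on one carbon and the three-nitrogen azide chain on the opposite ring carbon. In that chain N7 stands on the ring, N2 in the middle carries the formal positive charge, and N9 at the end carries the formal negative charge, with a double bond drawn on each side of N2. The second molecule is propenal, a chain of three carbons with its carbon-carbon double bond between C3 and the terminal carbon C6, and an aldehyde carbon at the other end of the chain. At the reacting atoms, N7 bears the aryl group, N9 bears no substituent, C6 bears two hydrogens, and C3 bears the formyl group and one hydrogen. The right side is one neutral molecule, a triazoline: a five-membered ring of N7, N2, N9, C3 and C6 in that order. N2 and N9 share the one double bond of this ring, and the drawing of the product carries no formal charges. C3 has four different neighbours in the product, namely N9, C6, the formyl carbon and hydrogen, and it is drawn with one configuration. Each reaction energy is taken between the separate, relaxed molecules of the two sides; the geometries come from B3LYP-D3(BJ)/def2-SVP and stay the same at both levels; the energies are electronic, in the gas phase. For this step the calculation gives a reaction energy of -19.3 kcal/mol at B3LYP/def2-SVP and of -25.2 kcal/mol at B3LYP-D3(BJ)/def2-SVP; that is a shift of -5.9 kcal/mol. Among the 636 steps counted for this class, the median shift is -7.5 kcal/mol, with eight of ten between -9.2 kcal/mol and -6.0 kcal/mol; among those counted, this step lies over that span. For a further step in this class, the estimate of the reaction energy at B3LYP-D3(BJ)/def2-SVP is the value at B3LYP/def2-SVP less 7.5 kcal/mol; the margin is 1.7 kcal/mol, that span's farthest reach from its median; it is the shift's spread that the margin measures: how near either level comes to the true value is another matter. For this step the rule yields -19.3 kcal/mol less 7.5 kcal/mol, that is -26.8 kcal/mol; at B3LYP-D3(BJ)/def2-SVP the calculation gives -25.2 kcal/mol, 1.6 kcal/mol away, inside the margin; a step beyond the span's end nearer the median can still lie inside the margin, which is the span's longer side.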